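Reaction to keep in mind: `CCC(=O)[C:9](=[O:4])[CH:8]=[C:7]=[O:5].FC(F)(F)[CH:3]=[O:2]>>CCC(=O)[C:9]1=[CH:8][C:7](=[O:5])[O:2][C@H:3](C(F)(F)F)[O:4]1`.

C9 carries the ketone oxygen O4, a propanoyl group and C8. C8 carries one hydrogen and links C9 to C7, the ketene carbon, which holds O5. In the other molecule, C3 carries one hydrogen and the trifluoromethyl group, and O2 is its carbonyl oxygen. Two bonds form: O4-C3 and C7-O2. C9-C8 rises to a double bond. O4-C9 drops to a single bond, C8-C7 drops to a single bond, and C3-O2 drops to a single bond. The product holds a six-membered ring of C9, C8, C7, O2, C3 and O4.

The step drawn here, read from left to right, is a [4+2] cycloaddition of an alpha-oxoketene with a carbonyl compound to a 1,3-dioxin-4-one.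

How high is the barrier of this step? How many different numbers can one saddle point carry, and where does each of them stand?

Unless something else is named, an energy here is an electronic energy at ωB97M-V/def2-TZVP on geometries from B3LYP-D3(BJ)/def2-SVP in the gas phase, and a barrier is counted from the separated molecules. Start from the bare quantity: the step has a barrier of 4.9 kcal/mol in electronic energy above the separated molecules at ωB97M-V/def2-TZVP//B3LYP-D3(BJ)/def2-SVP in the gas phase. With the zero-point energy included, the same saddle point has a barrier of 6.5 kcal/mol in electronic energy with zero-point energy above the separated molecules at ωB97M-V/def2-TZVP//B3LYP-D3(BJ)/def2-SVP in the gas phase. Moving on to enthalpy, the calculation finds a barrier of 6.0 kcal/mol in enthalpy above the separated molecules at ωB97M-V/def2-TZVP//B3LYP-D3(BJ)/def2-SVP in the gas phase.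

The free energy of activation is the free-energy gap between the saddle point and the starting molecules at a given temperature and standard state, the quantity that enters the exponent of a rate expression.

With everything harmonic, this step has a barrier of 19.4 kcal/mol in free energy (harmonic, 1 atm) above the separated molecules at ωB97M-V/def2-TZVP//B3LYP-D3(BJ)/def2-SVP in the gas phase. Seen as a correction, going from electronic energy to free energy (harmonic, 1 atm) at B3LYP-D3(BJ)/def2-SVP in the gas phase raises the barrier, counted from the separated molecules, by 14.5 kcal/mol. With the low modes handled after Grimme, the saddle point carries a barrier of 20.4 kcal/mol in free energy (low modes after Grimme, 1 atm) above the separated molecules at ωB97M-V/def2-TZVP//B3LYP-D3(BJ)/def2-SVP in the gas phase.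

The standard state is the last switch. On the molar standard state, the harmonic treatment gives a barrier of 17.5 kcal/mol in free energy (harmonic, 1 M) above the separated molecules at ωB97M-V/def2-TZVP//B3LYP-D3(BJ)/def2-SVP in the gas phase. The Grimme treatment on that same standard state gives a barrier of 18.6 kcal/mol in free energy (low modes after Grimme, 1 M) above the separated molecules at ωB97M-V/def2-TZVP//B3LYP-D3(BJ)/def2-SVP in the gas phase.

Where does the step lead?

The path has a reaction energy in electronic energy between the minima at the two ends of the path at B3LYP-D3(BJ)/def2-SVP in the gas phase that comes to -23.3 kcal/mol.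

The step has a reaction energy in electronic energy between the minima at the two ends of the path at ωB97M-V/def2-TZVP//B3LYP-D3(BJ)/def2-SVP in the gas phase that comes to -25.1 kcal/mol.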